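In `C=[C:1]1[O:5][C:9](=O)[C@:4]1(C)C(F)F`, C4 carries a methyl group and a difluoromethyl group, C1 carries an exocyclic methylene group, and C9 carries a carbonyl oxygen. C4 is drawn as a stereocentre, its four neighbours being C1, C9, the methyl carbon and the difluoromethyl carbon. O5 stands between C1 and C9. The reactant is a single molecule whose ring has four members, three carbons and one oxygen. The other side of the arrow holds two molecules, `C=[C:1]=[O:5]` and `C[C:4](C(F)F)=[C:9]=O`. As drawn, from left to right, this step is a [2+2] cycloreversion of a 4-alkylidene beta-lactone to two ketenes. C4-C1 breaks and C9-O5 breaks, and the ring is gone. C4-C9 rises to a double bond and O5-C1 rises to a double bond, between atoms that are already neighbours in the ring. In the ketene `C=[C:1]=[O:5]`, C1 stands between the methylene carbon and O5, with a double bond to each, and O5 is now a terminal oxygen. In the ketene `C[C:4](=[C:9]=O)C(F)F`, C9 stands between C4 and its carbonyl oxygen, with a double bond to each. C4 has three neighbours here and is no longer a stereocentre. The energies are electronic, in the gas phase; a reaction energy is the difference between the separate, relaxed molecules of the two sides; one set of geometries, optimised at B3LYP-D3(BJ)/def2-SVP, serves both levels. The reaction energy of this step is 24.2 kcal/mol at B3LYP/def2-SVP, 29.0 kcal/mol at B3LYP-D3(BJ)/def2-SVP, a shift of +4.8 kcal/mol. Within the class, over 54 counted steps, shifts run from +3.2 kcal/mol to +5.5 kcal/mol in eight cases of ten, with a median of +3.9 kcal/mol; this step, one of those counted, lies inside that span. With a further step of this class in hand, the estimate of the reaction energy at B3LYP-D3(BJ)/def2-SVP is the value at B3LYP/def2-SVP plus 3.9 kcal/mol, give or take 1.6 kcal/mol (how far the span above reaches from its median); that margin is on the change of level alone. On this step: 24.2 kcal/mol plus 3.9 kcal/mol gives 28.1 kcal/mol; the calculation at B3LYP-D3(BJ)/def2-SVP has 29.0 kcal/mol; the difference, 0.9 kcal/mol, is inside the margin.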